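The 4-hydroxyphenyl member: `C[N:4]([CH2:5][CH:2]=[CH2:8])[C:6](c1ccc(O)cc1)=[CH2:9]>>C/[N:4]=[C:6](\c1ccc(O)cc1)[CH2:9][CH2:8][CH:2]=[CH2:5]`. The 2-pyridyl member: `C[N:4]([CH2:5][CH:2]=[CH2:8])[C:6](c1ccccn1)=[CH2:9]>>C/[N:4]=[C:6](\c1ccccn1)[CH2:9][CH2:8][CH:2]=[CH2:5]`.

The two reactions drawn here belong to one class: read from left to right, each is a Claisen-type [3,3]-sigmatropic rearrangement of an allyl vinyl or allyl aryl ether, sulfide or amine.

The single change between the two structures is the group on C6: 4-hydroxyphenyl in the 4-hydroxyphenyl member, 2-pyridyl in the 2-pyridyl member. The 4-hydroxyphenyl group is a benzene ring bearing a hydroxyl group opposite the ring carbon attached to C6; the 2-pyridyl group is a six-membered ring with its nitrogen next to the ring carbon attached to C6. Everything else is drawn alike. Each reactant is an allyl vinyl amine: N4 carries a methyl group, an allyl chain through C5, C2 and C8, and a vinyl unit through C6 and C9, with the double bonds drawn at C2-C8 and C9-C6. Read from left to right, C9-C8 forms and N4-C5 breaks in each reaction. C6-N4 rises to a double bond and C5-C2 rises to a double bond; C9-C6 drops to a single bond and C2-C8 drops to a single bond. C6 is an end of neither the bond that forms nor the bond that breaks. It is bonded to C9 and to N4, so the changed group sits on the six-atom chain C8, C2, C5, N4, C6, C9, next to one end of each of those two bonds. Each product is an imine: N4 keeps its methyl group, and C6 holds the changed group, carried over intact, and a four-carbon chain, C9, C8, C2, C5, ending in a terminal alkene.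

No lower barrier is named where the two lie within 1.0 kcal/mol; a barrier means, for both members, the height above the reactant at its lowest located minimum; no structure is optimised anew for either level: the geometries are those of B3LYP-D3(BJ)/def2-SVP; the kind of energy and the medium stay the same throughout: electronic energy, in the gas phase.

At B3LYP/def2-SVP the calculation gives 39.3 kcal/mol for the 4-hydroxyphenyl member and 36.3 kcal/mol for the 2-pyridyl member: the 2-pyridyl member has the lower barrier, by 3.0 kcal/mol.

At B3LYP-D3(BJ)/def2-SVP the barrier is 37.2 kcal/mol for the 4-hydroxyphenyl member and 34.1 kcal/mol for the 2-pyridyl member; the 2-pyridyl member's is the lower by 3.1 kcal/mol.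

From B3LYP/def2-SVP to B3LYP-D3(BJ)/def2-SVP the 4-hydroxyphenyl member's barrier moves by -2.1 kcal/mol and the 2-pyridyl member's by -2.2 kcal/mol; the gap, the 2-pyridyl member's barrier less the 4-hydroxyphenyl member's, goes from -3.0 kcal/mol to -3.1 kcal/mol: a move of 0.1 kcal/mol.

Among 1,500 counted pairs that 1,538 reactions of the class form, the same change of level moves a barrier by 3.3 kcal/mol in the median and a pair's gap by 0.5 kcal/mol, sizes without sign; eight of ten gaps move by 1.0 kcal/mol or less; where the gap is called at B3LYP/def2-SVP, in 877 pairs, the order holds at B3LYP-D3(BJ)/def2-SVP in 732, turns in none and is too close to call in 145; this pair is among those counted.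

Turning to a further pair of the class, the gap at B3LYP-D3(BJ)/def2-SVP is estimated as the gap at B3LYP/def2-SVP, plus or minus 1.0 kcal/mol in eight cases of ten; a single barrier is another matter: its median move, 3.3 kcal/mol, is at least twice the gap's, 0.5 kcal/mol; what is counted is what the change of level does to a pair's gap, not the error of either level.

Worked on this pair: a move of 0.1 kcal/mol, within the allowance of 1.0 kcal/mol; the 2-pyridyl member has the lower barrier at B3LYP/def2-SVP and at B3LYP-D3(BJ)/def2-SVP alike: the order holds.

How often such an estimate holds was counted on some computed cases of the class; for further cases it may hold less often.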